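`CC1(C)[C@@H](Cl)[C@H:1]2[CH:3]=[CH:7][C@@H:6]1[C:8](=O)[O:2]2`

Study notes, reading the drawing before anything else. C1 carries the ring oxygen O2 and sits next to the carbon that bears the chlorine. C6 carries the carbonyl carbon C8 and sits next to the carbon that bears the two methyl groups. On one side, C1 and C6 are linked through the C3-C7 double bond. The lactone bridge from C1 to C6 runs through O2 and C8, and C8 also holds the carbonyl oxygen.

The step as drawn: `CC1(C)[C@@H](Cl)[C@H:1]2[CH:3]=[CH:7][C@@H:6]1[C:8](=O)[O:2]2>>O=[C:8]=[O:2].CC1(C)[C@@H](Cl)[CH:1]=[CH:3][CH:7]=[CH:6]1`.

As drawn, from left to right, this step is a retro-Diels-Alder loss of carbon dioxide from the bicyclic adduct of a 2-pyrone and an alkene.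

Two bonds break, C1-O2 and C6-C8. C6-C7 and C3-C1 gain double-bond character, C7-C3 drops to a single bond, and O2-C8 rises to a double bond.

What should happen, going by the structures alone? One would expect the carbon dioxide unit to leave in a single stage, through one transition state. The forecaster reasoned that the carbon-oxygen bond of the lactone should be the weaker and more polarizable of the two. It reasoned that a break at C1-O2 would give C1 allylic cation-like character with help from the C3-C7 alkene. C1-O2 should therefore change before C6-C8 on the way. The forecaster judged that the transition state should be central. The forecaster reasoned that the barrier should reflect a large driving force set against two sigma bonds stretching at once.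

Now the calculation, with the conventions noted once. Energies are given in electronic energy at B3LYP-D3(BJ)/def2-SVP in the gas phase, unless something else is named, and a barrier is counted from the minimum at the reactant end of the path. Likewise, by bond order is meant the Wiberg bond order in the IAO basis, by charge the IAO charge.

Start with C1-O2 and C6-C8 on the climb. At 23% of the stretch of the path in which the bonds change the electronic energy at B3LYP-D3(BJ)/def2-SVP in the gas phase is 22.7 kcal/mol above the minimum at the reactant end of the path, with C6-C8 at 1.56 Å (bond order 0.88), C1-O2 at 1.90 Å (0.62).

Where does the transition state lie? The transition state lies at 51% of the stretch of the path in which the bonds change. The blind forecast that the transition state would be central holds: judged by how far the bond changes have come at the transition state, 53% on average (under 40% early, over 60% late), the transition state is central; the per cent of the stretch says where it lies on the way, which is another measure.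

How high is that pass? The calculation gives a 39.3 kcal/mol barrier in electronic energy above the minimum at the reactant end of the path at ωB97M-V/def2-TZVP//B3LYP-D3(BJ)/def2-SVP in the gas phase. Beside it stands a 32.0 kcal/mol barrier in electronic energy above the minimum at the reactant end of the path at B3LYP-D3(BJ)/def2-SVP in the gas phase. The blind forecast of 31.0 kcal/mol for the barrier in electronic energy above the minimum at the reactant end of the path at B3LYP-D3(BJ)/def2-SVP in the gas phase came out 1.0 kcal/mol too low, which counts as a hit.

Do C1-O2 and C6-C8 change together or one after the other? The blind forecast that the path would run in one stage holds: along the path the bonds change in one stage. Within that stage, C1-O2 reaches half of its change at 37% of the stretch of the path in which the bonds change, while C6-C8 reaches half of its change at 61% of that stretch. The blind forecast that C1-O2 would change before C6-C8 along the path holds: along the path C1-O2 changes before C6-C8.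

Back to C6-C8 and C1-O2 for a view further down the path. At 97% of the stretch of the path in which the bonds change the electronic energy at B3LYP-D3(BJ)/def2-SVP in the gas phase is 12.7 kcal/mol above the minimum at the reactant end of the path, with C6-C8 at 2.34 Å (bond order 0.09), C1-O2 at 2.54 Å (0.02).

At 97% of that stretch the path is not yet at its end: the energy there lies 21.8 kcal/mol above the minimum at the product end of the path. The step as a whole has a reaction energy of -9.1 kcal/mol in electronic energy between the minima at the two ends of the path at B3LYP-D3(BJ)/def2-SVP in the gas phase.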